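`[CH:9]#[N+:5][NH-:3].CC(C)C[CH:7]=[C:2](C)C`

Two methyl groups sit on C2 of the alkene, and C7 at its other end bears one hydrogen and an isobutyl group; in the other molecule C9 and N3 each carry one hydrogen, with a formal positive charge on the central N5 and a formal negative charge on N3: `[CH:9]#[N+:5][NH-:3].CC(C)C[CH:7]=[C:2](C)C>>CC(C)C[C@@H:7]1[NH:3][N:5]=[CH:9][C:2]1(C)C`. As drawn, from left to right, this step is a 1,3-dipolar cycloaddition of a nitrile imine to an alkene. The new bonds C9-C2 and N3-C7 close a five-membered ring, C9-N5 drops from a triple to a double bond, and C2-C7 drops to a single bond.

The forecaster reasoned that a parent nitrile imine should add readily to simple alkenes. The forecaster argued that joining C9 to the dimethylated C2 would create a quaternary centre, and that this orientation should cost extra. The barrier was therefore expected to lie somewhat above that of the unsubstituted case. The forecaster expected the step to run downhill, since two pi bonds should give way to two sigma bonds in a five-membered ring. It reasoned that the charge separation of the dipole would also be quenched.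

The setting, unless another is named: electronic energy, ωB97M-V/def2-TZVP//B3LYP-D3(BJ)/def2-SVP, the gas phase, with a barrier measured from the separated molecules. The calculation locates the saddle point with a barrier that comes to 11.8 kcal/mol in electronic energy above the separated molecules at ωB97M-V/def2-TZVP//B3LYP-D3(BJ)/def2-SVP in the gas phase. The blind forecast of 15.0 kcal/mol for the barrier in electronic energy above the separated molecules at ωB97M-V/def2-TZVP//B3LYP-D3(BJ)/def2-SVP in the gas phase was 3.2 kcal/mol too high.

Vibrations enter next: the zero-point term yields a barrier that comes to 12.9 kcal/mol in electronic energy with zero-point energy above the separated molecules at ωB97M-V/def2-TZVP//B3LYP-D3(BJ)/def2-SVP in the gas phase. Enthalpy comes next with a barrier that comes to 12.3 kcal/mol in enthalpy above the separated molecules at ωB97M-V/def2-TZVP//B3LYP-D3(BJ)/def2-SVP in the gas phase. Free energy then brings a barrier that comes to 24.9 kcal/mol in free energy (harmonic, 1 atm) above the separated molecules at ωB97M-V/def2-TZVP//B3LYP-D3(BJ)/def2-SVP in the gas phase, and a change of standard state gives a barrier that comes to 23.0 kcal/mol in free energy (harmonic, 1 M) above the separated molecules at ωB97M-V/def2-TZVP//B3LYP-D3(BJ)/def2-SVP in the gas phase. In the treatment of low modes after Grimme, the entropy of each vibration is placed between that of a harmonic oscillator and that of a free rotor, the softer vibrations lying closer to the rotor, while zero-point energy and enthalpy stay harmonic. That treatment arrives at a barrier that comes to 25.1 kcal/mol in free energy (low modes after Grimme, 1 atm) above the separated molecules at ωB97M-V/def2-TZVP//B3LYP-D3(BJ)/def2-SVP in the gas phase, alongside a barrier that comes to 23.2 kcal/mol in free energy (low modes after Grimme, 1 M) above the separated molecules at ωB97M-V/def2-TZVP//B3LYP-D3(BJ)/def2-SVP in the gas phase.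

All of these values count from the separated molecules. The two molecules also form a complex at the reactant end of the path, and from that minimum the calculation has a barrier that comes to 14.9 kcal/mol in electronic energy above the complex of the two partners at ωB97M-V/def2-TZVP//B3LYP-D3(BJ)/def2-SVP in the gas phase. Free energy on the same zero shows a barrier that comes to 19.6 kcal/mol in free energy (harmonic, 1 M) above the complex of the two partners at ωB97M-V/def2-TZVP//B3LYP-D3(BJ)/def2-SVP in the gas phase. Counted from the complex of the two partners the barrier in electronic energy at B3LYP-D3(BJ)/def2-SVP in the gas phase is 4.8 kcal/mol higher than counted from the separated molecules. The depth of the complex is no sharp number here: in a double-zeta basis close partners borrow each other's basis functions, and that lowers both the complex and the transition state by a few kcal/mol against the separated molecules.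

The step ends in `CC(C)C[C@@H]1NN=CC1(C)C`. The calculation reports a reaction energy of -62.9 kcal/mol in electronic energy between the minima at the two ends of the path at ωB97M-V/def2-TZVP//B3LYP-D3(BJ)/def2-SVP in the gas phase. The path also carries a reaction energy of -55.1 kcal/mol in electronic energy between the minima at the two ends of the path at B3LYP-D3(BJ)/def2-SVP in the gas phase. Last comes a reaction energy of -67.2 kcal/mol in electronic energy between the separate, relaxed molecules of the two sides at ωB97M-V/def2-TZVP//B3LYP-D3(BJ)/def2-SVP in the gas phase. The blind forecast of -50.0 kcal/mol for the reaction energy in electronic energy between the separate, relaxed molecules of the two sides at ωB97M-V/def2-TZVP//B3LYP-D3(BJ)/def2-SVP in the gas phase was 17.2 kcal/mol too high.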